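Take the step `Cl[C:4]1=[CH:9]C[CH:2]=[CH:3]1.C/[N:1]=[CH:7]/c1ccoc1>>C[N:1]1[C@@H:9]2C[C@@H:2]([CH:3]=[C:4]2Cl)[C@H:7]1c1ccoc1` and start with the bonds to be made: C2-C7 and C9-N1. And what has to give? C7-N1 drops to a single bond, C2-C3 drops to a single bond, C4-C9 drops to a single bond, and C3-C4 rises to a double bond. You can see the partners in the drawing: the chlorine stands on C4, the furan ring on C7 and a methyl group on N1. At the transition state the reacting atoms form a ring of six atoms, and the shape is endo.

The step drawn here, read from left to right, is a hetero-Diels-Alder reaction of a diene with a heterodienophile.

How high is the barrier of this step? And when somebody quotes "the barrier", which number do they mean? Let us fix a starting point: what follows is electronic energy at ωB97M-V/def2-TZVP on geometries from B3LYP-D3(BJ)/def2-SVP in the gas phase, with each barrier counted from the separated molecules, wherever nothing else is named. For this saddle point, the calculation gives a 27.5 kcal/mol barrier at ωB97M-V/def2-TZVP//B3LYP-D3(BJ)/def2-SVP in the gas phase, in electronic energy, above the separated molecules. Go one kind of energy along and you have a 29.2 kcal/mol barrier at ωB97M-V/def2-TZVP//B3LYP-D3(BJ)/def2-SVP in the gas phase, in electronic energy with zero-point energy, above the separated molecules. The next kind brings you to a 28.5 kcal/mol barrier at ωB97M-V/def2-TZVP//B3LYP-D3(BJ)/def2-SVP in the gas phase, in enthalpy, above the separated molecules. What about free energy? Here you meet a 42.7 kcal/mol barrier at ωB97M-V/def2-TZVP//B3LYP-D3(BJ)/def2-SVP in the gas phase, in free energy (harmonic, 1 atm), above the separated molecules.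

The treatment after Grimme places the entropy of each vibration between that of a harmonic oscillator and that of a free rotor, the softer the vibration the closer to the rotor, while zero-point energy and enthalpy stay harmonic. With it you get a 43.4 kcal/mol barrier at ωB97M-V/def2-TZVP//B3LYP-D3(BJ)/def2-SVP in the gas phase, in free energy (low modes after Grimme, 1 atm), above the separated molecules.

One choice remains, the standard state. Change it, and the harmonic treatment gives a 40.8 kcal/mol barrier at ωB97M-V/def2-TZVP//B3LYP-D3(BJ)/def2-SVP in the gas phase, in free energy (harmonic, 1 M), above the separated molecules. The treatment after Grimme gives a 41.5 kcal/mol barrier at ωB97M-V/def2-TZVP//B3LYP-D3(BJ)/def2-SVP in the gas phase, in free energy (low modes after Grimme, 1 M), above the separated molecules.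

Where does the step lead? The step has a reaction energy of -10.9 kcal/mol at ωB97M-V/def2-TZVP//B3LYP-D3(BJ)/def2-SVP in the gas phase, in electronic energy, between the minima at the two ends of the path. It also has a reaction energy of -6.5 kcal/mol at B3LYP-D3(BJ)/def2-SVP in the gas phase, in electronic energy, between the minima at the two ends of the path.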